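Here are the bonds that have to be made and broken in `COc1ccc([C:1]2=[CH:8][CH2:9][N:3]=[N:7][CH2:4]2)cc1>>COc1ccc([C:1]([CH:8]=[CH2:9])=[CH2:4])cc1.[N:3]#[N:7]`: C9-N3 breaks and C4-N7 breaks, and those two carbon-nitrogen bonds are the whole list of bonds lost. Which bonds are made? Every bond in the products joins atoms already joined in the reactant. The step drawn here, read from left to right, is a retro-Diels-Alder loss of dinitrogen from a 3,6-dihydropyridazine to a diene.

Now go through the reactant, `COc1ccc([C:1]2=[CH:8][CH2:9][N:3]=[N:7][CH2:4]2)cc1`. What is it? A six-membered ring holding two adjacent nitrogens joined by a double bond, one carbon-carbon double bond and two methylene groups, with an aryl group on one ring carbon. Let us walk round it by labels. C1 carries the aryl group and is double-bonded to C8. C8 carries one hydrogen and is bonded to C9. C9 is a methylene carbon bonded to N3. N3 is double-bonded to N7, N7 is bonded to C4, and C4 is a methylene carbon joined back to C1. What is on the aryl group? A methoxy group, para to C1. And on the nitrogens? N3 and N7 carry neither hydrogen nor substituent.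

Now follow the changes round the ring. With C9-N3 and C4-N7 gone, N7-N3 rises to a triple bond and leaves as dinitrogen, `N#N`. C9-C8 rises to a double bond, C1-C4 rises to a double bond, and C8-C1 drops to a single bond. What remains is the diene `[CH2:9]=[CH:8][C:1](=[CH2:4])c1ccc(OC)cc1`, a chain of four carbons running C4, C1, C8, C9, with methylene ends at C4 and C9. The aryl group stays on C1, an inner carbon of the chain, and C8 keeps its hydrogen.

Are the two breaking bonds alike as drawn? Each joins a methylene carbon to a ring nitrogen. Their neighbours differ: C4 stands next to C1, the carbon with the aryl group, and C9 stands next to C8, the carbon with a hydrogen. Every bond of the aryl ring and of the methoxy group is the same on both sides of the arrow.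

Counted from the minimum at the reactant end of the path, the energies are electronic, at B3LYP-D3(BJ)/def2-SVP in the gas phase; how far a bond has come is measured by the share made of its change in Wiberg bond order from end to end of the path. The barrier comes to 10.4 kcal/mol, the reaction energy to -30.8 kcal/mol. The saddle point in numbers: C9-N3 1.84 Å (bond order 0.58) and C4-N7 1.83 Å (bond order 0.59). 39%: so far, on the mean, the two breaking bonds have come at the saddle point; over 274 steps of the class, computed alike, the median is 38%, and the middle eight tenths run from 35% to 41%: this step lies inside that span. Cut in two at their median reaction energy, -31.5 kcal/mol, these steps stand so: the more downhill half has its saddle points at a median of 38%, the other half at 39%: within a point of each other: in this class the two halves do not part; this step is of the less downhill half. Beside two other classes computed alike, from the most downhill on, each with its median reaction energy and the median of how far the bonds have come at its saddle points: this step's own class, 274 steps: -31.5 kcal/mol, 38%; 342 steps of the kind a [2+2] cycloaddition of a ketene with a carbonyl compound to a beta-lactone: -30.7 kcal/mol, 34%; 333 steps of the kind a cheletropic loss of carbon monoxide from a cyclic ketone to a diene: +28.4 kcal/mol, 58%. Eight of ten or more of the steps of this step's class keep within 3 points of its median; allow for as much on a next step of the class. For steps of this kind the more reliable ωB97M-V/def2-TZVP puts the reaction energy about 5 kcal/mol lower than B3LYP-D3(BJ)/def2-SVP does, which would make it about -36 kcal/mol for this step. At ωB97M-V/def2-TZVP the median reaction energy for this step's class would be about -36 kcal/mol in place of -31.5 kcal/mol.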